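Take the reaction as drawn, `C/[C:6](=[N:7]\c1ccc(F)cc1)[O:4][c:5]1ccccc1>>C[C:6]([N:7](c1ccc(F)cc1)[c:5]1ccccc1)=[O:4]`, and begin with what sits at the reacting atoms of the reactant. C6 carries a methyl group, a double bond to N7 and a single bond to O4. N7 carries a phenyl ring with a fluorine at the para position. O4 carries a plain phenyl ring, joined through its ring carbon C5. What stands beside C5? Two ring carbons that carry hydrogen alone, so you see no substituent next to that reacting carbon. You therefore have a chain of three atoms, O4, C6 and N7, with an aryl group at each end. Neither molecule carries a formal charge, and both sides of the arrow hold the same atoms.

As drawn, from left to right, this step is a Chapman rearrangement.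

Now, which bonds change, and between which atoms? Follow the plain phenyl ring. The bond C5-O4 breaks, and the new bond C5-N7 forms. The ring keeps all six of its carbons, and C5 simply has a new partner. What happens inside the chain? O4-C6 rises to a double bond, and C6-N7 drops to a single bond. The methyl group on C6 and the fluorinated ring on N7 stay where they are, and the bonds that hold them are on neither side of the change. What is new in the product? It is an amide: O4 now bears only C6, through a double bond, and N7 bears two aryl groups beside C6.

The geometries come from B3LYP-D3(BJ)/def2-SVP; the barriers, electronic energies in the gas phase, count from the reactant at its lowest located minimum. Between M06-2X/def2-TZVP and ωB97M-V/def2-TZVP this step's barrier moves by -3.0 kcal/mol: from 46.1 kcal/mol to 43.1 kcal/mol. Among the 102 steps of its class computed alike the median move is -3.0 kcal/mol; between -3.7 kcal/mol and -2.7 kcal/mol lie eight of ten: this step lies inside that span. The barrier at M06-2X/def2-TZVP with the class's median added came within 0.7 kcal/mol of the barrier at ωB97M-V/def2-TZVP in eight of ten or more of these steps: allow for as much on a next step of the class. On this step itself 46.1 kcal/mol with the median added gives 43.1 kcal/mol, 0.0 kcal/mol from the 43.1 kcal/mol at ωB97M-V/def2-TZVP: within that allowance.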